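The bonds that have to be made and broken can be read from the drawn reaction, `C(CC[CH:8]=[CH2:4])C/[CH:7]=[CH:1]/[CH:9]=[CH2:5]>>C1CC[C@@H:8]2[C@H:7](C1)[CH:1]=[CH:9][CH2:5][CH2:4]2`. As drawn, from left to right, this step is an intramolecular Diels-Alder reaction. Two new bonds form, C5-C4 and C7-C8. The reactant, `[CH2:5]=[CH:9]/[CH:1]=[CH:7]/CCCC[CH:8]=[CH2:4]`, is an open-chain triene of ten carbons. Its conjugated diene runs from C5 through C9 and C1 to C7, with a double bond between C5 and C9, a second between C1 and C7, and a single bond between C9 and C1. The double bond between C1 and C7 is drawn trans. A chain of four methylene groups links C7 to C8, and C8 carries the third double bond, which ends in C4. Both outer ends of the reacting carbons, C5 and C4, are methylene termini, while C7 and C8 each bear one hydrogen and one end of the chain. On the product side, `[CH:9]1=[CH:1][C@H:7]2CCCC[C@H:8]2[CH2:4][CH2:5]1`, C5-C9 drops to a single bond, as do C1-C7 and C4-C8, and C9-C1 rises to a double bond. The product is a bicyclic hydrocarbon with two six-membered rings. One ring contains C7, C1, C9, C5, C4 and C8; the other contains C7, C8 and the four chain carbons. C7 and C8 are stereocentres in the product, and the ring fusion at the transition state is cis. The geometries, the harmonic frequencies and the energies all come from one level, B3LYP-D3(BJ)/def2-SVP in the gas phase; a reaction energy here is the product side's energy less the reactant side's, taken between the reactant and the product, each at its lowest located minimum; throughout this class one molecule becomes another. A correction of +5.1 kcal/mol leads from this step's reaction energy of -40.9 kcal/mol in electronic energy to -35.8 kcal/mol with zero-point energy. Every vibration keeps some energy even at absolute zero, its zero-point energy; the number of molecules stays the same, so no free motion is traded for vibration: the correction comes from vibrations that have grown stiffer or softer. Across all classes, over 14,077 computed steps in which one molecule becomes another (none larger than 26 non-hydrogen atoms), the corrections centre on a median of 0.0 kcal/mol, with four in five between -0.9 kcal/mol and +1.8 kcal/mol; a step of an unknown class can go by its electronic reaction energy alone, give or take 1.8 kcal/mol. Counting this class alone, 360 steps give a median correction of +4.1 kcal/mol, four in five between +3.6 kcal/mol and +4.6 kcal/mol; this step's own correction lies over that range. To estimate the reaction energy with zero-point energy of a further step of this class, add 4.1 kcal/mol to its electronic reaction energy and allow 0.5 kcal/mol (how far that range reaches from its median); it is the correction's spread that the margin measures: how accurate the reaction energy is at this level is another matter. Here the rule by the count of molecules leaves -40.9 kcal/mol as it stands, and the calculation gives -35.8 kcal/mol: a gap of 5.1 kcal/mol, outside that rule's margin of 1.8 kcal/mol. With the class's median instead, -40.9 kcal/mol plus 4.1 kcal/mol makes -36.8 kcal/mol, 1.0 kcal/mol away from the computed -35.8 kcal/mol, outside the class's margin of 0.5 kcal/mol; here the class's rule comes nearer.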